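A forecaster given this step could see the drawn structures, the bonds that change, the level of theory, the medium and what was asked, but no number from the calculation. The step as drawn is `COC(=O)C[C:5]#[N+:7][S-:1].c1cc([CH:3]=[CH2:2])cs1>>COC(=O)C[C:5]1=[N:7][S:1][CH2:2][C@H:3]1c1ccsc1`. As drawn, from left to right, this step is a 1,3-dipolar cycloaddition of a nitrile sulfide to an alkene. Partner A is `COC(=O)C[C:5]#[N+:7][S-:1]`, which bears S1, C5 and N7, and partner B is `[CH2:2]=[CH:3]c1ccsc1`, which bears C2 and C3.

In partner A, C5 carries a methylene group that leads on to a methyl ester. C5 is triple-bonded to N7, which carries S1, and the formal charges are drawn as plus on N7 and minus on S1. In partner B, C3 bears the thiophene ring and C2 is the terminal methylene end. Two bonds form, C5-C3 and S1-C2. C3-C2 drops to a single bond, and the product draws C5-N7 as a double bond. The product holds a new five-membered ring in which sulfur and nitrogen are neighbours, and the thiophene ring remains as a substituent on it.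

The forecaster judged the dipole a high-energy, reactive species with a small orbital gap to the conjugated alkene. It thought the ester-bearing methylene on C5 would do little beyond mild inductive withdrawal. The forecaster inferred from this that the electronic part of the barrier should be undemanding. It expected the lost translational and rotational freedom of a tight arrangement to add free energy on top. The forecaster concluded on one figure for the free-energy barrier from these two contributions. For the geometry, the forecaster assumed an intrinsically long sulfur-carbon bond. S1-C2 should therefore stay longer than C5-C3 even at similar fractional progress. The forecaster reasoned that a strongly exothermic step should have no late transition state. The forecaster concluded that the saddle point would be central.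

Unless something else is named, an energy here is a free energy (harmonic, 1 atm) at ωB97M-V/def2-TZVP on geometries from B3LYP-D3(BJ)/def2-SVP in the gas phase, and a barrier is counted from the complex of the two partners. The calculation arrives at a 17.1 kcal/mol barrier in free energy (harmonic, 1 atm) above the complex of the two partners at ωB97M-V/def2-TZVP//B3LYP-D3(BJ)/def2-SVP in the gas phase. The blind forecast of 19.0 kcal/mol for the barrier in free energy (harmonic, 1 atm) above the complex of the two partners at ωB97M-V/def2-TZVP//B3LYP-D3(BJ)/def2-SVP in the gas phase lies 1.9 kcal/mol over the calculated value and counts as a hit. The full step carries a reaction energy of -37.6 kcal/mol in free energy (harmonic, 1 atm) between the minima at the two ends of the path at ωB97M-V/def2-TZVP//B3LYP-D3(BJ)/def2-SVP in the gas phase.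

What does reaching the saddle point ask of each partner? The electronic distortion energy of partner B at B3LYP-D3(BJ)/def2-SVP in the gas phase, 5.4 kcal/mol, is smaller than that of partner A, 16.1 kcal/mol. Against this distortion stands an electronic interaction energy of -22.2 kcal/mol between the two distorted partners at the transition state at B3LYP-D3(BJ)/def2-SVP in the gas phase. Among the frontier orbitals, the gap from the HOMO of partner B to the LUMO of partner A at B3LYP-D3(BJ)/def2-SVP, 5.6 eV, is larger than the gap from the HOMO of partner A to the LUMO of partner B at B3LYP-D3(BJ)/def2-SVP, 5.0 eV.

The geometry of the saddle point comes next. The optimised structure has C5-C3 at 2.24 Å at the transition state. The forecast of 2.25 Å for C5-C3 is 0.01 Å longer than the calculated value and counts as a hit. At the sulfur end the structure shows S1-C2 at 2.65 Å. The forecast of 2.55 Å for S1-C2 is 0.10 Å shorter than the calculated value and counts as a hit. For comparison, the ring of the product has C5-C3 at 1.54 Å at the product end of the path and S1-C2 at 1.85 Å.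

Bond orders are Wiberg bond orders in the IAO basis and charges are IAO charges, at B3LYP-D3(BJ)/def2-SVP. The two forming bonds carry a bond order of 0.28 for C5-C3 at the transition state and a bond order of 0.30 for S1-C2. Within the partners, the same structure has a bond order of 2.19 for C5-N7 and a bond order of 1.58 for C3-C2. Between the partners, partner A has given up 0.04 e of charge at the transition state, and partner B has taken up 0.04 e of charge at the transition state. The sulfur terminus starts with -0.14 e on S1 at the reactant end of the path and stands at 0.03 e on S1 at the transition state.

How far have the forming bonds come? C5-C3 has covered 29% of the way to its product bond order, and S1-C2 has covered 31% of the way to its product bond order. On average the two forming bonds stand at 30% of their change in bond order. At the transition state, S1-C2 and C5-C3 are about equally far along. Along the path the bonds change in one stage. The blind forecast that the transition state would be central does not hold: the saddle point is early.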